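How far along its path does the saddle point of this hydrogen shift lie, and does this step go with the others of its class?

Let us begin at the reactant end of the path, where no bond has started to change, and take the structures as drawn. The reaction, with its reacting atoms labelled, is `F/[CH:6]=[C:10](Cl)/[CH:1]=[CH:5]\[CH:2]=[CH:8]/[CH3:4]>>F[CH2:6]/[C:10](Cl)=[CH:1]\[CH:5]=[CH:2]/[CH:8]=[CH2:4]`. The step drawn here, read from left to right, is a [1,7]-sigmatropic hydrogen shift.

Now read the left side patiently, atom by atom. The reactant `[CH3:4]\[CH:8]=[CH:2]/[CH:5]=[CH:1]\[C:10](Cl)=[CH:6]\F` is an open chain of seven carbons, and they run in the order C6, C10, C1, C5, C2, C8, C4. Three double bonds stand in that chain: between C6 and C10, between C1 and C5, and between C2 and C8. Single bonds link these three pairs, and a further single bond joins C8 to C4. At one end, C4 is a methyl carbon, and H4 is one of its three hydrogens. At the other end, C6 bears a fluorine and one hydrogen. C10, the neighbour of C6, bears a chlorine and no hydrogen. C1, C5, C2 and C8 each bear one hydrogen and no other group. The neighbour of C4 is therefore a plain chain carbon, while the receiving end and its neighbour each carry a halogen.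

Then look at the right side. In the product `[CH2:4]=[CH:8]/[CH:2]=[CH:5]\[CH:1]=[C:10](\Cl)[CH2:6]F`, C6 bears the fluorine and two hydrogens, and one of these is the former H4. C4 has become a methylene end. The chlorine stays on C10.

What must happen between these two structures can be read off them. One bond forms, H4-C6, and one bond breaks, H4-C4. H4 thus moves from one end of the chain to the other. The double bonds move as well, and we can walk along the chain from C4 to see it. C4-C8 rises to a double bond, C8-C2 drops to a single bond, C2-C5 rises to a double bond, C5-C1 drops to a single bond, C1-C10 rises to a double bond, and C10-C6 drops to a single bond. The chain still has seven carbons and three double bonds, each now one position along.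

Energies are electronic, at B3LYP-D3(BJ)/def2-SVP in the gas phase, counted from the minimum at the reactant end of the path; how far a bond has come means the share made of its change in Wiberg bond order between the path's two ends. 19.3 kcal/mol up to the saddle point, +3.4 kcal/mol from end to end of the path. The saddle point in numbers: H4-C6 1.36 Å (bond order 0.45) and H4-C4 1.37 Å (bond order 0.45). On the mean the two forming and breaking bonds have come 51% of their way at the saddle point; the 344 steps of its class computed alike show a median of 50%, eight of ten between 46% and 53%: this step lies inside that span. Up to a reaction energy of -0.8 kcal/mol, their median, these steps make up the half with the lower reaction energies, with saddle points at a median of 49%; the other half at 51%: in this class the bonds have come less far at the saddle points of the steps with the lower reaction energies; this step is of the half with the higher reaction energies. Three classes computed alike, in the order of their median reaction energies, each with that median and with the median of how far the bonds have come at its saddle points: 104 steps of the kind a 1,5-electrocyclisation of an N-vinyl nitrile imine: -39.9 kcal/mol, 26%; 176 steps of the kind a 6 pi electrocyclic ring closure: -22.7 kcal/mol, 40%; this step's own class, 344 steps: -0.8 kcal/mol, 50%. In this step's class the bonds have come within 4 points of the class's median in eight of ten or more of the steps: so much to allow for on a next step of the class; less far the lower that next step's reaction energy. With the geometries unchanged, a better level, ωB97M-V/def2-TZVP, gives this step a barrier of 27.3 kcal/mol. At ωB97M-V/def2-TZVP the median reaction energy for the 1,5-electrocyclisation of an N-vinyl nitrile imine would be about -51 kcal/mol in place of -39.9 kcal/mol.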